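`CC(=O)[N-:1]/[N+:9](C)=[N:3]/C(F)F.FC(F)[C:8]#[CH:4]`

Five atoms make up the ring in which the bonds change at the saddle point, N1, N9, N3, C4 and C8, and they belong to this reaction: `CC(=O)[N-:1]/[N+:9](C)=[N:3]/C(F)F.FC(F)[C:8]#[CH:4]>>CC(=O)[N:1]1[N:9](C)[N:3](C(F)F)[CH:4]=[C:8]1C(F)F`. As drawn, from left to right, this step is a 1,3-dipolar cycloaddition of an azimine to an alkyne. What can be read off the structures comes at no cost. In `CC(=O)[N-:1]/[N+:9](C)=[N:3]/C(F)F` the chain runs N1, N9, N3, with a formal negative charge on N1 and a formal positive charge on N9. The acetyl group sits on N1, the methyl group on N9 and a difluoromethyl group on N3. In `[CH:4]#[C:8]C(F)F` C8 carries the other difluoromethyl group and C4 carries a hydrogen. Two bonds form, N3-C4 and N1-C8. N3-N9 drops to a single bond. C4-C8, a triple bond in the alkyne, is a double bond in the product.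

What has to be known before any barrier can be quoted? The level at which the structures were found, to begin with. The saddle point and the minima on both sides were optimised at B3LYP-D3(BJ)/def2-SVP, and each other level here is a single point on those geometries. That leaves open questions. How high is the barrier at the geometry's own level, what is the reaction energy there, and how far do both numbers differ at the other levels?

One convention comes first: unless something else is named, an energy here is an electronic energy at B3LYP-D3(BJ)/def2-SVP in the gas phase, and a barrier is counted from the separated molecules. The saddle point of this step lies at a 3.9 kcal/mol barrier in electronic energy above the separated molecules at B3LYP-D3(BJ)/def2-SVP in the gas phase. For the step as a whole, the calculation has a reaction energy of -72.1 kcal/mol in electronic energy between the separate, relaxed molecules of the two sides at B3LYP-D3(BJ)/def2-SVP in the gas phase.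

A sceptic asks next what the first of the single points has to say. The single point with the same functional yields a 9.8 kcal/mol barrier in electronic energy above the separated molecules at B3LYP-D3(BJ)/def2-TZVP//B3LYP-D3(BJ)/def2-SVP in the gas phase. In electronic energy in the gas phase, the change from B3LYP-D3(BJ)/def2-SVP to B3LYP-D3(BJ)/def2-TZVP//B3LYP-D3(BJ)/def2-SVP raises the barrier, counted from the separated molecules, by 5.8 kcal/mol. From the two sides of the step, this single point returns a reaction energy of -61.5 kcal/mol in electronic energy between the separate, relaxed molecules of the two sides at B3LYP-D3(BJ)/def2-TZVP//B3LYP-D3(BJ)/def2-SVP in the gas phase.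

What of the next single point? Here the calculation has a 2.8 kcal/mol barrier in electronic energy above the separated molecules at PBE0-D3(BJ)/def2-SVP//B3LYP-D3(BJ)/def2-SVP in the gas phase. In electronic energy in the gas phase, the change from B3LYP-D3(BJ)/def2-SVP to PBE0-D3(BJ)/def2-SVP//B3LYP-D3(BJ)/def2-SVP lowers the barrier, counted from the separated molecules, by 1.1 kcal/mol. The two sides of the step stand at a reaction energy of -81.3 kcal/mol in electronic energy between the separate, relaxed molecules of the two sides at PBE0-D3(BJ)/def2-SVP//B3LYP-D3(BJ)/def2-SVP in the gas phase.

A further single point is still open. That single point comes to an 8.0 kcal/mol barrier in electronic energy above the separated molecules at PBE0-D3(BJ)/def2-TZVP//B3LYP-D3(BJ)/def2-SVP in the gas phase. In electronic energy in the gas phase, the change from B3LYP-D3(BJ)/def2-SVP to PBE0-D3(BJ)/def2-TZVP//B3LYP-D3(BJ)/def2-SVP raises the barrier, counted from the separated molecules, by 4.1 kcal/mol. Across the step it yields a reaction energy of -71.9 kcal/mol in electronic energy between the separate, relaxed molecules of the two sides at PBE0-D3(BJ)/def2-TZVP//B3LYP-D3(BJ)/def2-SVP in the gas phase.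

One single point remains. It yields a 10.1 kcal/mol barrier in electronic energy above the separated molecules at ωB97M-V/def2-TZVP//B3LYP-D3(BJ)/def2-SVP in the gas phase. In electronic energy in the gas phase, the change from B3LYP-D3(BJ)/def2-SVP to ωB97M-V/def2-TZVP//B3LYP-D3(BJ)/def2-SVP raises the barrier, counted from the separated molecules, by 6.1 kcal/mol. The last number needed is a reaction energy of -70.3 kcal/mol in electronic energy between the separate, relaxed molecules of the two sides at ωB97M-V/def2-TZVP//B3LYP-D3(BJ)/def2-SVP in the gas phase.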